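Student: When people quote "the barrier" for `N#CC[C:9](/[CH:8]=[CH:4]/CCC[CH:1]=[CH2:7])=[CH2:5]>>N#CC[C:9]1=[CH:8][C@@H:4]2CCC[C@@H:1]2[CH2:7][CH2:5]1`, which number do they mean, and can one saddle point really have several?

Tutor: Start with the bonds: C4-C1 forms, C5-C7 forms, and no bond has to break outright. Read the reactant atom by atom and the rest comes into view. C5 and C9 share a double bond, C8 and C4 share a second, and C1 and C7 share a third. In the product, C4-C8 drops to a single bond, C9-C5 drops to a single bond, C1-C7 drops to a single bond, and C8-C9 rises to a double bond. Three methylene groups tie C4 to C1, and the side chain with the cyano group stays on C9. The product as drawn has a six-membered ring fused to a five-membered ring. The step drawn here, read from left to right, is an intramolecular Diels-Alder reaction. At the saddle point the ring fusion is cis.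

The structures tell us what changes, and they leave the energy open. How high does the saddle point stand above the reactant? And if we keep the same geometries and change only the method that prices them, does that height stay where it is, or does it move, and by how much? A barrier is a difference between two energies, so each quoted value comes with its conditions attached. Let us fix ours: unless the sentence names something else, read every energy as electronic energy at ωB97M-V/def2-TZVP on geometries from B3LYP-D3(BJ)/def2-SVP in the gas phase and every barrier as measured from the reactant at its lowest located minimum.

On that footing, the calculation arrives at a barrier that comes to 26.6 kcal/mol in electronic energy above the reactant at its lowest located minimum at ωB97M-V/def2-TZVP//B3LYP-D3(BJ)/def2-SVP in the gas phase for this step. Now take the same saddle point under the other methods. Level after level on the same structures (the saddle point and the minima on both sides, from B3LYP-D3(BJ)/def2-SVP), the barrier in electronic energy above the reactant at its lowest located minimum in the gas phase reads 21.4 kcal/mol at B3LYP-D3(BJ)/def2-SVP, 21.0 kcal/mol at B3LYP-D3(BJ)/6-31G(d), 26.8 kcal/mol at ωB97X-D/6-311+G(d,p), 25.1 kcal/mol at ωB97X-D/def2-SVP and 26.6 kcal/mol at ωB97M-V/def2-TZVP.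

Hold one of those methods as the reference, the one that produced the geometries, and compare the others with it in turn. Take the pairs one at a time: with B3LYP-D3(BJ)/def2-SVP as the reference, B3LYP-D3(BJ)/6-31G(d)//B3LYP-D3(BJ)/def2-SVP moves the barrier, counted from the reactant at its lowest located minimum, by no more than 0.4 kcal/mol, in electronic energy in the gas phase: the two values count as about the same. In the next pair, with B3LYP-D3(BJ)/def2-SVP as the reference, ωB97X-D/6-311+G(d,p)//B3LYP-D3(BJ)/def2-SVP gives a barrier, counted from the reactant at its lowest located minimum, that is 5.4 kcal/mol higher, in electronic energy in the gas phase. And in the remaining pair, with B3LYP-D3(BJ)/def2-SVP as the reference, ωB97X-D/def2-SVP//B3LYP-D3(BJ)/def2-SVP gives a barrier, counted from the reactant at its lowest located minimum, that is 3.7 kcal/mol higher, in electronic energy in the gas phase.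

That leaves where the step leads. The path ends with a reaction energy of -39.1 kcal/mol in electronic energy between the minima at the two ends of the path at B3LYP-D3(BJ)/def2-SVP in the gas phase. The step carries a reaction energy of -42.1 kcal/mol in electronic energy between the minima at the two ends of the path at ωB97M-V/def2-TZVP//B3LYP-D3(BJ)/def2-SVP in the gas phase.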